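Here is the step on the board: `CC(C)(C)[N+:9](=[CH2:7])[O-:3].FC(F)(F)[C:4]#[CH:6]>>CC(C)(C)[N:9]1[CH2:7][C:4](C(F)(F)F)=[CH:6][O:3]1`. As drawn, from left to right, this step is a 1,3-dipolar cycloaddition of a nitrone to an alkyne.

Which bonds have to be made, and which have to be broken? Two bonds form: C7-C4 and O3-C6. Does any bond break outright? None does, but three bonds that already exist are involved. C7-N9 is a double bond on the left and drops to a single bond. C4-C6 is a triple bond on the left and a double bond on the right. N9-O3 is drawn as a single bond on both sides of the arrow, so the drawing by itself tells you nothing about it.

Now take the partners one at a time. What do you see in the nitrone `[CH2:7]=[N+:9]([O-:3])C(C)(C)C`? C7 is a methylene end, carrying two hydrogens and joined to N9. N9 carries the formal positive charge and a tert-butyl group. O3 carries the formal negative charge and is bonded to N9 alone. And the alkyne `[CH:6]#[C:4]C(F)(F)F`? C6 is its terminal carbon and carries one hydrogen, while C4 carries the trifluoromethyl group.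

Which end meets which? As drawn, C7 bonds to the carbon with the trifluoromethyl group, and O3 bonds to the carbon with the hydrogen. What is new in the product `CC(C)(C)[N:9]1[CH2:7][C:4](C(F)(F)F)=[CH:6][O:3]1`? You get a five-membered ring, with O3 now between N9 and C6, C7 now between N9 and C4, and both formal charges gone.

On geometries from B3LYP-D3(BJ)/def2-SVP throughout: electronic energies in the gas phase, with barriers from the complex of the two partners. The two molecules first bind to a complex that lies 9.5 kcal/mol below them at B3LYP-D3(BJ)/def2-SVP; from the separated molecules the saddle point stands at 0.7 kcal/mol: the barriers here count from the complex, where the climb starts. The depth of the complex is no sharp number here: in a double-zeta basis close partners borrow each other's basis functions, and that lowers both the complex and the transition state by a few kcal/mol against the separated molecules. This step's barrier is 10.2 kcal/mol at B3LYP-D3(BJ)/def2-SVP and 12.1 kcal/mol at B3LYP-D3(BJ)/def2-TZVP: it moves by +1.9 kcal/mol. Eight of ten of the 230 steps of its class computed alike show a move between +1.3 kcal/mol and +2.6 kcal/mol, with a median of +2.1 kcal/mol: this step lies inside that span. Add the class's median to a barrier at B3LYP-D3(BJ)/def2-SVP: in eight of ten or more of these steps the sum lay within 0.8 kcal/mol of the barrier at B3LYP-D3(BJ)/def2-TZVP; on a next step of the class allow for as much. On this step itself 10.2 kcal/mol with the median added gives 12.3 kcal/mol, 0.2 kcal/mol from the 12.1 kcal/mol at B3LYP-D3(BJ)/def2-TZVP: within that allowance; taken as it is, the barrier at B3LYP-D3(BJ)/def2-SVP misses that at B3LYP-D3(BJ)/def2-TZVP by 1.9 kcal/mol; this step is one of the 230 steps counted.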